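In `C[C:7](C)=[NH:2]` two methyl groups sit on C7, and N2, joined to C7 by a double bond, carries one hydrogen. In `[H]/N=[CH:3]\[NH:4]C` C3 bears one hydrogen and a second nitrogen, bound to it by a double bond, and a single bond joins C3 to N4, which carries a methyl group and a hydrogen. The structure drawn for the product is `[H]/N=[CH:3]\[NH:2][C:7](C)(C)[NH:4]C`.

Which bonds change between these drawings? N4-C7 forms, C3-N2 forms, N4-C3 breaks, and C7-N2 drops to a single bond. Two bonds form and one breaks, and C7 ends up carrying both nitrogens N2 and N4 beside its two methyl groups.

Where do the energies of this step come from? At the saddle point the reacting atoms N2, C3, N4 and C7 form a ring of four atoms. That saddle point and the minima on both sides were optimised at B3LYP-D3(BJ)/def2-SVP, and each other level is a single point on those geometries.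

How high does the saddle point lie, and how far does that number differ from level to level? Energies are given in electronic energy at B3LYP-D3(BJ)/def2-SVP in the gas phase, unless something else is named, and a barrier is counted from the separated molecules. For the step as drawn, the calculation finds a barrier of 51.0 kcal/mol in electronic energy above the separated molecules at B3LYP-D3(BJ)/def2-SVP in the gas phase.

What do the single points give? The first of them yields a barrier of 52.1 kcal/mol in electronic energy above the separated molecules at M06-2X/def2-TZVP//B3LYP-D3(BJ)/def2-SVP in the gas phase. The second yields a barrier of 52.4 kcal/mol in electronic energy above the separated molecules at ωB97M-V/def2-TZVP//B3LYP-D3(BJ)/def2-SVP in the gas phase.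

What separates each of these from the geometry's own level? Take them in the same order. In electronic energy in the gas phase, the change from B3LYP-D3(BJ)/def2-SVP to M06-2X/def2-TZVP//B3LYP-D3(BJ)/def2-SVP raises the barrier, counted from the separated molecules, by 1.1 kcal/mol. For the second single point, in electronic energy in the gas phase, the change from B3LYP-D3(BJ)/def2-SVP to ωB97M-V/def2-TZVP//B3LYP-D3(BJ)/def2-SVP raises the barrier, counted from the separated molecules, by 1.4 kcal/mol.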